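What does one need to know before trusting a barrier read off two drawings? The forecaster thought of a methyl group that changes its nitrogen. The reaction is `N[C-](N)[N:2]([N:9]=[NH2+])[CH3:4]>>NC(N)=[N:2][N:9](N)[CH3:4]`. In the reactant `N[C-](N)[N:2]([N:9]=[NH2+])[CH3:4]` the methyl carbon C4 is bonded to N2, and N2 is bonded to N9. In the product `NC(N)=[N:2][N:9](N)[CH3:4]` the methyl carbon is bonded to N9. Two bonds change: C4-N2 breaks and C4-N9 forms. The three reacting atoms make a three-membered ring at the saddle point.

How did the reasoning go from there? The forecaster pictured the reactant as a charge-separated species and the product as a neutral one. It reasoned that the step should therefore release a good deal of energy. The forecaster judged methyl a poor migrating group, one that would bring nothing to support a bridged arrangement between two nitrogens. It reasoned that this should make the barrier considerable, but it thought that the destabilised reactant would moderate the cost. The forecaster argued that a step with such a driving force should have an early transition state. It expected the breaking bond to be only moderately stretched there, and it expected the forming bond to be still long.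

What has to be known first is the geometry of the three-membered ring. The calculation gives 1.98 Å for C4-N9 and 1.82 Å for C4-N2 at the transition state. Lengths alone say nothing on how much bonding is left, and for that a convention is needed: charges are IAO charges and bond orders are Wiberg bond orders in the IAO basis, at B3LYP-D3(BJ)/def2-SVP on the data set's geometries. With it, the calculation gives C4-N2 with a bond order of 0.51 at the transition state and C4-N9 with a bond order of 0.42. On how far each has come: C4-N2 stands at 48% of its change in bond order, and C4-N9 stands at 40% of its change in bond order. As a single figure for the ring, the two forming and breaking bonds have made 44% of their change in bond order on average. Where does the charge sit among the three atoms? The calculation places -0.18 e on N2, -0.21 e on C4 and -0.27 e on N9.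

Next comes the question of height, and before any energy its terms must be fixed: energies are given in electronic energy at B3LYP-D3/TZVP in the gas phase, unless something else is named, and a barrier is counted from the reactant as the data set optimised it on its own. The energies are the RGD1 data set's own, at B3LYP-D3/TZVP; the set assigned the saddle point to this reaction with a trained classifier and reports no path followed from it at a DFT level; bond orders and charges are ours, at B3LYP-D3(BJ)/def2-SVP on the data set's geometries. For the forward direction the calculation gives a 55.8 kcal/mol barrier in electronic energy at B3LYP-D3/TZVP in the gas phase (above the reactant as the data set optimised it on its own). What separates the two sides? The calculation finds a reaction energy of -29.2 kcal/mol in electronic energy at B3LYP-D3/TZVP in the gas phase (between the molecules of the two sides, each as the data set optimised it on its own). For the way back it gives a reverse barrier in electronic energy at B3LYP-D3/TZVP in the gas phase (above the product as the data set optimised it on its own) that comes to 85.0 kcal/mol.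

Now the items one by one. On the forming bond: the blind forecast of 2.08 Å for C4-N9 at the transition state is 0.10 Å longer than the calculated value and counts as a hit. On the breaking bond: the forecast of 1.90 Å for C4-N2 is 0.08 Å longer than the calculated value and counts as a hit. On the position of the saddle point: the blind forecast that the transition state would be early does not hold: the transition state is central. On the height: the blind forecast of 28.0 kcal/mol for the barrier in electronic energy at B3LYP-D3/TZVP in the gas phase (above the reactant as the data set optimised it on its own) lies 27.8 kcal/mol under the calculated value.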